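Exam question: for the reaction `c1(nc2c(cc(cc2)CN(c2ccc(C(=O)Nc3ccccc3)cc2)C[C:9]#[CH:4])c(O)n1)C.c1cc(ccc1[N:7]=[N+:1]=[N-:6])OC>>c1c(ccc(C(=O)Nc2ccccc2)c1)N(Cc1cc2c(nc(C)nc2O)cc1)C[c:9]1[cH:4][n:7]([n:1][n:6]1)-c1ccc(cc1)OC`, how high is the barrier of this step, and how long are the two forming bonds at the transition state?

The forecaster thought the alkyne essentially unactivated. The forecaster reasoned that the propargylic amine nitrogen should exert only a mild inductive pull. It judged the quinazolinone and anilide units too remote to affect the reacting atoms. The forecaster expected the para methoxy group to make the azide slightly richer in electrons and to change the barrier only a little. It reasoned that the cost should lie mainly in bending the azide and the alkyne. The forecaster thought that the large flexible substrate could stack with the anisyl ring in the gas phase, and that losing part of that contact at the transition state could add a little to the barrier. It reasoned that some of the contact could persist. From these points the forecaster judged the height of the barrier.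

For the two forming bonds, the forecaster reasoned that the unsubstituted end nitrogen N6 should approach closely. It thought that the substituent on C9 should not change this. The forecaster expected the aryl-bearing N7 to be less free to approach, since it would have to bend and rehybridise while conjugated with the ring. It concluded that C9-N6 should be the shorter forming bond and C4-N7 the longer one.

This is a cycloaddition of an azide to a terminal alkyne that gives the 1,4-triazole. In the drawing, C4 is the terminal alkyne carbon and C9 is the internal one, which carries the methylene arm. N7 bears the anisyl ring, N1 is the central azide nitrogen and N6 is the outer one. Two bonds form, C4-N7 and C9-N6.

Both energies and geometries were produced by OrbMol v2, a neural network potential. The potential mimics ωB97M-V with def2-TZVPD. A small network taught on related steps at the potential's target DFT level corrected geometries and energies alike. For the question of height, gas-phase electronic energy is meant, measured from the complex of the two partners. The calculation arrives at a barrier of 25.4 kcal/mol. The blind guess of 24.0 kcal/mol for the barrier proved 1.4 kcal/mol too low. A single conformer and arrangement of the partners was followed, and a lower one may exist.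

The step as drawn comes with a -64.6 kcal/mol reaction energy from the first minimum to the last. The new ring of the product has C4-N7 at 1.35 Å at the path's end and C9-N6 measuring 1.36 Å at the product end.

Now the saddle point itself. GFN2-xTB supplied the Wiberg bond orders and the charges. The two forming bonds stand at a bond order of 0.27 for C4-N7 in the transition state and a bond order of 0.28 for C9-N6. Beside them, the alkyne carbons and the azide nitrogens come in with a bond order of 2.56 for C4-C9, a bond order of 1.42 for N7-N1 and a bond order of 2.08 for N1-N6.

The optimised structure has C4-N7 of length 2.10 Å at the saddle point. The forecast of 2.20 Å for C4-N7 lay 0.10 Å too long. C9-N6 at the saddle point, 2.14 Å, is longer than C4-N7, 2.10 Å. The blind guess of 2.03 Å for C9-N6 at the saddle came out 0.11 Å too short.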